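Here is the step as drawn: `[H]/N=[C:4](\C)[C:7](=[O:8])[N:1](C)O>>[O+:8]#[C-:7].[H]/N=[C:4](\C)[N:1](C)O`. The steps of one class all share one pattern of changing bonds between the same elements; in this step a carbon-nitrogen bond forms, a carbon-carbon bond breaks, a carbon-nitrogen bond breaks and a carbon-oxygen double bond becomes a triple bond; the members are steps that start from one molecule, taken from a public data set and computed anew. The class takes in which changing bonds share an atom and leaves out all else in a structure; in size the members go up to 10 non-hydrogen atoms.

N1-C4 has to be made, C7-C4 and N1-C7 have to be broken, and C7-O8 rises to a triple bond. The one reactant is an open chain with C7 at its middle. C7 is a carbonyl carbon: it carries O8 by a double bond and has two single bonds, one to C4 and one to N1. C4 is an imine carbon, double-bonded to a nitrogen that bears a hydrogen, and it carries a methyl group as well. N1 is the nitrogen of an amide, and it carries a methyl group and a hydroxyl group. C7 stands between C4 and N1, the two atoms that have to be joined. At the saddle point N1, C4 and C7 form a three-membered ring, and O8 lies outside it. Two molecules come out. One is carbon monoxide, C7 and O8 alone, drawn with a formal minus charge on C7 and a formal plus charge on O8. The other has the new N1-C4 bond: C4 now bears N1 in the place of C7, and N1 bears C4 in the place of C7.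

The two barriers told here count from the minimum at the reactant end of the path; in this class one molecule passes through the saddle point; all at B3LYP-D3(BJ)/def2-SVP in the gas phase, the geometries and harmonic frequencies too. Vibrations keep half a quantum each even at absolute zero: the zero-point energy; its change on the way to the saddle point goes into the barrier. This step's barrier is 79.5 kcal/mol in electronic energy and 76.6 kcal/mol with zero-point energy: a correction of -2.9 kcal/mol. -3.0 kcal/mol is the median correction over 61 of the class's steps, and -3.6 kcal/mol to -2.3 kcal/mol holds four in five of them; the step told here lies inside that range. On a further step of the class take 3.0 kcal/mol off the electronic barrier and keep a margin of 0.7 kcal/mol: that held in at least four of five counted steps. Here: 79.5 kcal/mol less 3.0 kcal/mol leaves 76.5 kcal/mol, against 76.6 kcal/mol computed: 0.1 kcal/mol apart, inside the margin.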